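Start with what the drawing of `[CH:5]1=[CH:7][C@H:2](c2ccccn2)[CH2:1]1` settles. It is a four-membered carbon ring holding one double bond, and a pyridyl group is attached to one of its saturated carbons. That carbon is C2, which also bears one hydrogen. The pyridyl group is joined through the ring carbon next to its nitrogen. C1, the other saturated ring carbon, is a methylene end bonded directly to C2. C5 and C7 share the double bond, each with one hydrogen; C7 is the neighbour of C2 and C5 the neighbour of C1.

What has to change? C2-C1 breaks, C2-C7 rises to a double bond, C5-C1 rises to a double bond and C7-C5 drops to a single bond. This list serves both branches of the fork. One path runs `c1ccc([C@H:2]2[CH:7]=[CH:5][CH2:1]2)nc1>>c1ccc(/[CH:2]=[CH:7]/[CH:5]=[CH2:1])nc1` and gives the E-alkene; the other runs `c1ccc([C@H:2]2[CH:7]=[CH:5][CH2:1]2)nc1>>c1ccc(/[CH:2]=[CH:7]\[CH:5]=[CH2:1])nc1` and gives the Z-alkene. Across C2-C7, the pyridyl group and C5 stand on opposite sides in the E-alkene and on the same side in the Z-alkene. The bonds alone cannot tell the branches apart, and the question is what can.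

The forecaster reasoned that the ring would open in a conrotatory sense. It pictured the pyridyl group swinging outward toward the E-alkene and inward toward the Z-alkene. The forecaster argued that the inward swing would bring the flat ring close to the hydrogens on C5 and C1. It reasoned that the pi system of the ring would also favour the outward twist. The forecaster expected that the E-alkene path would have the lower barrier. It also guessed a size for the gap.

Energies enter here: unless something else is named, an energy here is an electronic energy at ωB97M-V/def2-TZVP on geometries from B3LYP-D3(BJ)/def2-SVP in the gas phase, and a barrier is counted from the reactant at its lowest located minimum. On the order of the two barriers: the blind forecast that the E-alkene path would have the lower barrier holds: the barrier in electronic energy above the reactant at its lowest located minimum at ωB97M-V/def2-TZVP//B3LYP-D3(BJ)/def2-SVP in the gas phase on the E-alkene path, 32.2 kcal/mol, is lower than that on the Z-alkene path, 38.2 kcal/mol. The blind forecast of 6.0 kcal/mol for the gap by which the E-alkene path would lie below the other, both barriers taken in electronic energy above the reactant at its lowest located minimum at ωB97M-V/def2-TZVP//B3LYP-D3(BJ)/def2-SVP in the gas phase, came out exactly right, which counts as a hit.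

What can be stated of the two paths as a pair? In the calculation, the E-alkene path is favoured over the Z-alkene path, of the paths computed: the barrier in electronic energy above the reactant at its lowest located minimum at ωB97M-V/def2-TZVP//B3LYP-D3(BJ)/def2-SVP in the gas phase of the E-alkene path lies 6.0 kcal/mol below that of the Z-alkene path.

That leaves the transition states themselves, and the measure for their bonds needs defining: by bond order is meant the Wiberg bond order in the IAO basis, at B3LYP-D3(BJ)/def2-SVP. How far has the ring bond gone at each one? The share of its change in bond order that C2-C1 has made at the Z-alkene transition state, 46%, and that at the E-alkene transition state, 45%, are about the same. And where on the path do the two saddle points stand? The transition state is central in both paths.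

Do the two products differ in energy as well? The reaction energy in electronic energy between the separate, relaxed molecules of the two sides at ωB97M-V/def2-TZVP//B3LYP-D3(BJ)/def2-SVP in the gas phase on the E-alkene path, -12.6 kcal/mol, is lower than that on the Z-alkene path, -10.0 kcal/mol.

One question remains: what do the barriers look like at the method that supplied the geometries? The barrier in electronic energy above the reactant at its lowest located minimum at B3LYP-D3(BJ)/def2-SVP in the gas phase on the Z-alkene path, 34.3 kcal/mol, is higher than that on the E-alkene path, 28.3 kcal/mol.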